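In both of today's molecules a benzene ring hangs by a single bond from a fused ring system. `O=C1NC[c:2]2[c:3](-[c:7]3[cH:4]cc(F)c[c:1]3[Cl:8])[cH:5]c(C3CCN(CC3)[C@@H](C3CC3)C)cc2N1c1c(cccc1Cl)Cl`, case A, has chlorine and fluorine on the lone benzene ring, and C7-C3 ties that ring to a benzene ring fused to a six-membered cyclic urea, with a piperidine ring on the carbon next to C5. `C(=O)(c1cccs1)c1c2nc[cH:11][c:14]([n:10]2nc1)-[c:15]1[cH:13]c(NC(=O)CC(C)C)cc[c:9]1[Cl:12]`, case B, has chlorine on the lone benzene ring and an amide chain across from it, and C15-C14 ties that ring to a pyrimidine ring fused to a pyrazole ring, which carries a thiophene ring through a ketone. The energies and geometries were produced by a neural network potential named OrbMol v2. In each drawing the moving part is the single bond between the ring systems. The step, each time, is a turn around the bond linking two aromatic rings, through the plane. Around C7-C3 of case A, C1 bears a chlorine, C4 bears a hydrogen, C2 belongs to a fused ring and C5 bears a hydrogen. Around C15-C14 of case B, N10 belongs to a fused ring, C11 bears a hydrogen, C9 bears a chlorine and C13 bears a hydrogen. Alike, then: each axis has a chlorine-bearing carbon on its lone benzene ring. Different: the neighbour at the ring fusion is carbon C2 in case A and nitrogen N10 in case B, and the axis sits on a benzene ring in one and on a pyrimidine ring in the other. Now walk each one over the top. At the top of the barrier C1 of case A faces C5 and C4 faces C2. The twist of one ring against the other of case A moves from about 75° through 6° at the top of the barrier to about 75°. On the edge where C1 of case A faces C5, the closest contact at the top of the barrier is Cl8···H5 at 2.24 Å. Case B goes through the same motion on its own atoms. Going through the plane brings C9 of case B past C11 and C13 past N10. The twist about C15-C14 of case B moves from about 60° through 0° at the top of the barrier to about 55°. At the top of the barrier, where C9 of case B meets C11, Cl12···H11 is down to 2.23 Å. The potential was trained to match ωB97M-V with def2-TZVPD. Now the energies. The scale is gas-phase electronic energy, from the first minimum. The climb takes a barrier of 21.4 kcal/mol for case A and a 9.2 kcal/mol barrier for case B. One starting conformer of each molecule was followed. The end minus the start of case A is 0.9 kcal/mol, too little to call one the lower. End minus start of case B is 0.2 kcal/mol, too little to call one the lower. A single saddle point was computed in each molecule, and others may exist. Now the pair side by side. From case B to case A the barrier goes up by 12.2 kcal/mol. Keep the far groups in view here: the piperidine ring in case A, the thiophene ring in case B. These are different molecules, so a gap in barrier need not come from the axis alone.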